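How high is the barrier of this step, when one saddle point seems to carry so many different numbers?

Let us begin with what sits around the reacting atoms: `COC[N:2]=[N+:8]=[N-:3].C[C:7](C1CC1)=[CH2:6]>>COC[N:2]1[N:8]=[N:3][C@:7](C)(C2CC2)[CH2:6]1`. N2 carries the methoxymethyl group, N8 is the central nitrogen, and N3 is the free terminal nitrogen of the azide. On the alkene, C6 is a bare methylene end, while C7 bears a methyl group and a cyclopropyl ring. As drawn, from left to right, this step is a 1,3-dipolar cycloaddition of an azide to an alkene. Two bonds form, N2-C6 and N3-C7. The product has a five-membered ring, and C7 ends up as a quaternary carbon.

Before any number, look at what a forecaster made of these structures. The forecaster reasoned that neither partner was strongly activated, so it expected a sluggish pairing. The quaternary carbon forming at C7 should push the barrier up further. The forecaster expected the reaction to release energy, since pi bonds are traded for sigma bonds; it thought the new quaternary carbon would trim that gain.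

Now we need one convention to count by: unless the sentence names something else, read every energy as electronic energy at ωB97M-V/def2-TZVP on geometries from B3LYP-D3(BJ)/def2-SVP in the gas phase and every barrier as measured from the separated molecules. On that footing the saddle point stands at a barrier of 21.5 kcal/mol above the separated molecules, in electronic energy at ωB97M-V/def2-TZVP//B3LYP-D3(BJ)/def2-SVP in the gas phase. On the height of this saddle point, the blind forecast of 24.0 kcal/mol for the barrier in electronic energy above the separated molecules at ωB97M-V/def2-TZVP//B3LYP-D3(BJ)/def2-SVP in the gas phase came out 2.5 kcal/mol too high.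

The structure stays the same from here on, and only the way of counting its height varies. Zero-point energy comes in next, with a barrier of 22.5 kcal/mol above the separated molecules, in electronic energy with zero-point energy at ωB97M-V/def2-TZVP//B3LYP-D3(BJ)/def2-SVP in the gas phase. Enthalpy brings a barrier of 21.9 kcal/mol above the separated molecules, in enthalpy at ωB97M-V/def2-TZVP//B3LYP-D3(BJ)/def2-SVP in the gas phase.

The next quantity is the one that enters the rate of a step: the reversible work of carrying the reactants up to the saddle point. For this step the calculation arrives at a barrier of 35.6 kcal/mol above the separated molecules, in free energy (harmonic, 1 atm) at ωB97M-V/def2-TZVP//B3LYP-D3(BJ)/def2-SVP in the gas phase. Treating the low modes after Grimme brings a barrier of 36.2 kcal/mol above the separated molecules, in free energy (low modes after Grimme, 1 atm) at ωB97M-V/def2-TZVP//B3LYP-D3(BJ)/def2-SVP in the gas phase. Changing the standard state in the harmonic treatment brings a barrier of 33.7 kcal/mol above the separated molecules, in free energy (harmonic, 1 M) at ωB97M-V/def2-TZVP//B3LYP-D3(BJ)/def2-SVP in the gas phase. With both changes in place comes a barrier of 34.3 kcal/mol above the separated molecules, in free energy (low modes after Grimme, 1 M) at ωB97M-V/def2-TZVP//B3LYP-D3(BJ)/def2-SVP in the gas phase.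

Next, keep the geometries and change the level: one set of structures, the saddle point and the minima on both sides as optimised at B3LYP-D3(BJ)/def2-SVP, gives a barrier in electronic energy above the separated molecules in the gas phase of 14.9 kcal/mol at B3LYP-D3(BJ)/def2-SVP, 22.2 kcal/mol at B3LYP/6-31G(d), 14.0 kcal/mol at B3LYP-D3(BJ)/6-31G(d), 14.9 kcal/mol at PBE0-D3(BJ)/def2-SVP and 21.5 kcal/mol at ωB97M-V/def2-TZVP. Now take these one pairing at a time, each against the level of the geometries. The first pairing changes the dispersion term and the basis set at once: set against B3LYP-D3(BJ)/def2-SVP, B3LYP/6-31G(d)//B3LYP-D3(BJ)/def2-SVP raises the barrier, counted from the separated molecules, by 7.3 kcal/mol; both barriers are in electronic energy in the gas phase. The second keeps the functional and swaps the basis set: set against B3LYP-D3(BJ)/def2-SVP, B3LYP-D3(BJ)/6-31G(d)//B3LYP-D3(BJ)/def2-SVP moves the barrier, counted from the separated molecules, by 0.9 kcal/mol: the two values count as about the same; both barriers are in electronic energy in the gas phase. The third keeps the basis set and swaps the functional: set against B3LYP-D3(BJ)/def2-SVP, PBE0-D3(BJ)/def2-SVP//B3LYP-D3(BJ)/def2-SVP moves the barrier, counted from the separated molecules, by 0.0 kcal/mol: the two values count as about the same; both barriers are in electronic energy in the gas phase.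

Finally, let us see where the step leads. The geometry's own level has a -21.7 kcal/mol reaction energy between the minima at the two ends of the path, in electronic energy at B3LYP-D3(BJ)/def2-SVP in the gas phase. The path also has a -26.1 kcal/mol reaction energy between the minima at the two ends of the path, in electronic energy at ωB97M-V/def2-TZVP//B3LYP-D3(BJ)/def2-SVP in the gas phase. The step has a -34.3 kcal/mol reaction energy between the separate, relaxed molecules of the two sides, in electronic energy at ωB97M-V/def2-TZVP//B3LYP-D3(BJ)/def2-SVP in the gas phase. The blind forecast of -20.0 kcal/mol for the reaction energy in electronic energy between the separate, relaxed molecules of the two sides at ωB97M-V/def2-TZVP//B3LYP-D3(BJ)/def2-SVP in the gas phase came out 14.3 kcal/mol too high.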